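How does the boron travel from the end of this chain to the carbon with the ethyl group, and how high is the climb?

Let us take it slowly and start with the drawing: `CC/[CH:2]=[CH:6]/[CH2:8][B:9]1OCCO1>>CC[C@H:2]([CH:6]=[CH2:8])[B:9]1OCCO1`. On the left, B9 carries two ring oxygen atoms and sits on the methylene carbon C8. C8 is joined to C6, C6 is doubly bonded to C2, and C2 bears the ethyl group. On the right, B9 sits on C2, beside the ethyl group, and the double bond lies between C6 and C8. So B9-C2 forms and B9-C8 breaks. C6-C2 drops to a single bond and C8-C6 rises to a double bond.

As drawn, from left to right, this step is a 1,3-borotropic shift of an allylboron compound.

What might one say from the structures alone? The forecaster pictured a bridging transition state in which the boron would accept density from the double bond at C2 and release C8. The forecaster reasoned that the oxygen lone pairs would donate into the empty boron orbital. That donation should make the boron a poor acceptor and should leave the bridging transition state costly. So the forecaster expected a high barrier. With the old and the new bond partly changed at the same instant, the two changes should run together and neither should lead. The forecaster judged the ethyl group on C2 a slight imbalance between the two ends, so the transition state should lie near the midpoint. One saddle and no intermediate would mean a path in one stage.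

Now we walk along the path in the calculation. What follows is electronic energy at B3LYP-D3(BJ)/def2-SVP in the gas phase wherever nothing else is named, with each barrier counted from the minimum at the reactant end of the path. The charges are IAO charges and the bond orders are of Wiberg's kind, in the IAO basis.

The bonds to watch are B9-C2 and B9-C8. 51% into the stretch of the path in which the bonds change, the electronic energy at B3LYP-D3(BJ)/def2-SVP in the gas phase stands at 42.0 kcal/mol above the minimum at the reactant end of the path; B9-C2 is 1.86 Å long (bond order 0.48), B9-C8 is 1.83 Å long (0.54).

Where does the transition state lie? The transition state comes at 54% of the stretch of the path in which the bonds change. The blind forecast that the transition state would be central holds: the two forming and breaking bonds have made 52% of their change in bond order at the transition state, on average: by that measure (under 40% early, over 60% late) it is central; where it lies on the way, in per cent of the stretch, is another measure.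

Do B9-C2 and B9-C8 change together or one after the other? B9-C2 and B9-C8 are about equally far along at the transition state. The blind forecast that the two bonds would change together along the path is left without a verdict here. As for the shape of the path, the forecast that the path would run in one stage holds: along the path the bonds change in one stage.

How high is the top? The calculation finds a barrier in electronic energy above the minimum at the reactant end of the path at ωB97M-V/def2-TZVP//B3LYP-D3(BJ)/def2-SVP in the gas phase that comes to 41.0 kcal/mol. The path itself shows a barrier in electronic energy above the minimum at the reactant end of the path at B3LYP-D3(BJ)/def2-SVP in the gas phase that comes to 42.2 kcal/mol. The blind forecast of 33.0 kcal/mol for the barrier in electronic energy above the minimum at the reactant end of the path at B3LYP-D3(BJ)/def2-SVP in the gas phase came out 9.2 kcal/mol too low.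

Now look at B9-C2 and B9-C8 once more, on the far side of the top. 75% into the stretch of the path in which the bonds change, the electronic energy at B3LYP-D3(BJ)/def2-SVP in the gas phase stands at 34.0 kcal/mol above the minimum at the reactant end of the path; B9-C2 is 1.62 Å long (bond order 0.80), B9-C8 is 2.20 Å long (0.22).

At 75% of that stretch the path is not yet at its end: the energy there lies 31.2 kcal/mol above the minimum at the product end of the path. The whole step has a reaction energy in electronic energy between the minima at the two ends of the path at B3LYP-D3(BJ)/def2-SVP in the gas phase that comes to 2.8 kcal/mol.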